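I start from the drawings. The amino member is `C/[C:2](=[N:8]\N)[C:6](=[O:7])[NH2:4]`, the hydroxy member is `C/[C:2](=[N:8]\O)[C:6](=[O:7])[NH2:4]`. Everything else is identical. The varied group sits directly on N8. N8 is an atom that receives a new bond. I note the neighbours: C2 carries a methyl group and is joined to both N8 and C6, and C6 carries O7 and the amide nitrogen N4.

What must happen? N4-N8 forms. C6-N4 breaks. C2-N8 drops to a single bond, and C6-C2 rises to a double bond. The four atoms N4, C6, C2 and N8 make up the ring of the transition state. For the amino member the whole step is `C/[C:2](=[N:8]\N)[C:6](=[O:7])[NH2:4]>>C[C:2]([N:8](N)[NH2:4])=[C:6]=[O:7]`.

Now the expectation from structures alone. The forecaster reasoned that the question was how willingly N8 would accept the incoming nitrogen. It reasoned that an amino lone pair would push density toward N8 and would make it a poor target. The forecaster thought that this donation would also stabilise the reactant and would have to be given up on the way. Oxygen was expected to donate less and to pull density away, so N8 should be a readier acceptor in the hydroxy member. The forecaster concluded that the hydroxy member would cross more easily.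

I need energies now, and I fix the convention: unless something else is named, an energy here is an electronic energy at ωB97M-V/def2-TZVP on geometries from B3LYP-D3(BJ)/def2-SVP in the gas phase, and a barrier is counted from the minimum at the reactant end of the path. On the two barriers: the blind forecast that the hydroxy member would have the lower barrier does not hold: the barrier in electronic energy above the minimum at the reactant end of the path at ωB97M-V/def2-TZVP//B3LYP-D3(BJ)/def2-SVP in the gas phase for the amino member, 83.4 kcal/mol, is lower than that for the hydroxy member, 85.9 kcal/mol. The calculation gives the difference directly: the barrier in electronic energy above the minimum at the reactant end of the path at ωB97M-V/def2-TZVP//B3LYP-D3(BJ)/def2-SVP in the gas phase of the hydroxy member lies 2.5 kcal/mol above that of the amino member. On the size of the gap: the blind forecast of 4.0 kcal/mol for the gap by which the hydroxy member would lie below the other, both barriers taken in electronic energy above the minimum at the reactant end of the path at ωB97M-V/def2-TZVP//B3LYP-D3(BJ)/def2-SVP in the gas phase, came out 6.5 kcal/mol too large.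

Next I look at each transition state. One note on terms: the charges are IAO charges and the bond orders are of Wiberg's kind, in the IAO basis, at B3LYP-D3(BJ)/def2-SVP. I begin at N8, the atom that bears the change. The calculation finds that the charge on N8 at the transition state of the hydroxy member, 0.01 e, is more positive than that at the transition state of the amino member, -0.04 e. Then its new partner N4, where the charge on N4 at the transition state of the hydroxy member, -0.31 e, is more positive than that at the transition state of the amino member, -0.34 e. On the position along the path, the transition state is central in both members. For the remaining descriptors, the two members are about the same in the mean share of their change in bond order that the two forming and breaking bonds have made, the charge on C6 and the synchronicity, all at the transition state. I finish with where the step ends, and the calculation gives that the reaction energy in electronic energy between the minima at the two ends of the path at ωB97M-V/def2-TZVP//B3LYP-D3(BJ)/def2-SVP in the gas phase for the hydroxy member, 59.0 kcal/mol, is lower than that for the amino member, 62.7 kcal/mol.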